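`C[C:6](CC1CCC1)([CH3:7])[N+:8](=[O:3])[O-:4]`

Start with the groups on the drawing. C6 carries four things: the nitro group through N8, an unlabelled methyl group, a second methyl group whose carbon is C7, and a methylene that leads on to a ring. That ring is a four-membered carbon ring. N8 bears O3 and O4, with the formal positive charge on N8 and the formal negative charge on O4. H7 is one of the three hydrogens on C7, the carbon next to the one that holds the nitro group.

The step as drawn is `C[C:6](CC1CCC1)([CH3:7])[N+:8](=[O:3])[O-:4]>>C[C:6](CC1CCC1)=[CH2:7].[N:8](=[O:3])[OH:4]`. Reading across the arrow, C7-H7 breaks, C6-N8 breaks and H7-O4 forms, while C7-C6 gains double-bond character. One fragment leaves as a small molecule carrying N8, O3, O4 and H7; the other keeps the ring and now holds a carbon-carbon double bond.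

The step drawn here, read from left to right, is a five-centre loss of nitrous acid from a nitroalkane.

How much does it cost to reach the saddle point of this step? And when someone quotes "the barrier", which number do they mean, given that one saddle point can be stated in several kinds of energy?

Here the level is ωB97M-V/def2-TZVP//B3LYP-D3(BJ)/def2-SVP in the gas phase, energies are told in electronic energy and a barrier is measured from the reactant at its lowest located minimum, save where something else is named. For this saddle point the calculation arrives at a barrier that comes to 45.6 kcal/mol above the reactant at its lowest located minimum, in electronic energy at ωB97M-V/def2-TZVP//B3LYP-D3(BJ)/def2-SVP in the gas phase. That figure is the starting one, and the next questions go through what is added to it.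

What does the barrier become once zero-point energy is counted? The step then shows a barrier that comes to 40.6 kcal/mol above the reactant at its lowest located minimum, in electronic energy with zero-point energy at ωB97M-V/def2-TZVP//B3LYP-D3(BJ)/def2-SVP in the gas phase. And with enthalpy? Next comes a barrier that comes to 40.9 kcal/mol above the reactant at its lowest located minimum, in enthalpy at ωB97M-V/def2-TZVP//B3LYP-D3(BJ)/def2-SVP in the gas phase.

The free energy of activation is the difference in free energy between the transition state and the reactant, and it is the quantity that enters a rate constant. In its harmonic form the step comes to a barrier that comes to 40.0 kcal/mol above the reactant at its lowest located minimum, in free energy (harmonic, 1 atm) at ωB97M-V/def2-TZVP//B3LYP-D3(BJ)/def2-SVP in the gas phase. How much hangs on the way low modes are handled? With low modes after Grimme the calculation places it at a barrier that comes to 40.1 kcal/mol above the reactant at its lowest located minimum, in free energy (low modes after Grimme, 1 atm) at ωB97M-V/def2-TZVP//B3LYP-D3(BJ)/def2-SVP in the gas phase.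

The standard state is the last choice to look at. With the other standard state the harmonic figure is a barrier that comes to 40.0 kcal/mol above the reactant at its lowest located minimum, in free energy (harmonic, 1 M) at ωB97M-V/def2-TZVP//B3LYP-D3(BJ)/def2-SVP in the gas phase. The treatment after Grimme, on that same standard state, yields a barrier that comes to 40.1 kcal/mol above the reactant at its lowest located minimum, in free energy (low modes after Grimme, 1 M) at ωB97M-V/def2-TZVP//B3LYP-D3(BJ)/def2-SVP in the gas phase.

Where does the step lead once the saddle point is passed? The step has a 16.5 kcal/mol reaction energy between the minima at the two ends of the path, in electronic energy at ωB97M-V/def2-TZVP//B3LYP-D3(BJ)/def2-SVP in the gas phase. It shows a 19.9 kcal/mol reaction energy between the minima at the two ends of the path, in electronic energy at B3LYP-D3(BJ)/def2-SVP in the gas phase.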